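In `F[C:8]([CH:5]=[CH2:6])=[CH2:4].N#CCOC(=O)[CH:3]=[CH2:2]>>N#CCOC(=O)[C@@H:3]1[CH2:4][C:8](F)=[CH:5][CH2:6][CH2:2]1`, a fluorine sits on C8, one of the two inner carbons of the diene, and that carbon is bonded to the methylene end C4 and to the other inner carbon, C5. The far end, C6, is a plain methylene next to C5, which carries one hydrogen. The second molecule is cyanomethyl acrylate. Its double bond runs between C2, a plain methylene, and C3, which bears one hydrogen and the ester group; the ester oxygen leads on through a methylene to the cyano group. Two new carbon-carbon bonds form: C6-C2 joins the plain end of the diene to the plain end of the acrylate, and C4-C3 joins the diene end next to the fluorine-bearing carbon to the carbon with the ester group. C6-C5, C8-C4 and C2-C3 each drop to a single bond, and C5-C8 rises to a double bond. The product has one new six-membered ring, with the fluorine on the double-bond carbon C8 and the ester group on C3, and C4 lies between those two ring atoms.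

The numbers of 32 reactions of our own computing, each, as drawn, a Diels-Alder reaction, stand together on a card (a summary in numbers, counted over reactions of one class) of this reaction's class; these reactions all pair itaconic anhydride with a 1-substituted or 2-substituted open-chain diene, or a monosubstituted or 1,1-disubstituted alkene with a 2-substituted one; for each the path counted is the one that puts the dienophile's carbonyl group on its double bond endo (under the diene, towards its two inner carbons) and places the carbon that bears it 1,3 to the diene's substituted carbon on the new ring. The setting: electronic energy, ωB97M-V/def2-TZVP//B3LYP-D3(BJ)/def2-SVP, the gas phase; a barrier is measured from the separated molecules. From 14.7 kcal/mol to 19.2 kcal/mol run the middle eight tenths of the card's barriers; the median of all is 17.0 kcal/mol. On its own members, one left out at a time, the card's estimate errs by 1.8 kcal/mol on the mean and stays within two kcal/mol for 59% of them. The card's estimate for this reaction, made without it, comes to 16.7 kcal/mol. Computed, this reaction's barrier comes to 17.3 kcal/mol. That lies inside the span of the card's middle eight tenths. The estimate stands 0.6 kcal/mol too low, which is smaller than the 1.8 kcal/mol that the card errs by on the mean. Of the two forming bonds the card counts, in each reaction, the shorter and the longer; at the saddle point, in eight of ten of the card's reactions the shorter forming bond (C6-C2 here) measures between 2.03 Å and 2.13 Å; the card's estimate is 2.09 Å, the calculated length 2.07 Å; in eight of ten of the card's reactions the longer forming bond (C4-C3 here) measures between 2.41 Å and 2.57 Å; the card's estimate is 2.48 Å, the calculated length 2.47 Å.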